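Two six-membered rings with four nitrogens and two carbons, and the same partner, acetylene. The phenoxy member as drawn: `c1ccc(O[c:5]2[n:10][n:9][cH:6][n:7][n:3]2)cc1.[CH:8]#[CH:1]>>c1ccc(O[C@:5]23[N:10]=[N:9][C@H:6]([N:7]=[N:3]2)[CH:1]=[CH:8]3)cc1`. C5 carries the phenoxy group through its oxygen, while C6, on the opposite side of the ring, carries only a hydrogen. The other member starts from `CC(=O)N(C)[c:5]1[n:10][n:9][cH:6][n:7][n:3]1`, where the nitrogen of the acetyl(methyl)amino group sits directly on C5. That is the one change, and it stands on an atom that gains a bond.

Reading the drawing across the arrow: two bonds form, C5-C8 and C6-C1, and a bicycle closes. C8-C1 drops to a double bond, while N3-N7 and N10-N9 each rise to a double bond.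

What should the swap at C5 do? The forecaster reasoned that any group pushing electron density into the ring would raise the barrier. It reasoned that the amide nitrogen would still push harder than an ether oxygen, even with its lone pair shared with the carbonyl. The forecaster thought that the phenoxy oxygen would give less, with its lone pair partly passed on to the phenyl ring. The forecaster expected the phenoxy member to have the lower barrier, and it guessed a figure for the gap.

The level is ωB97M-V/def2-TZVP//B3LYP-D3(BJ)/def2-SVP in the gas phase, the energies are given in electronic energy and a barrier is counted from the separated molecules, unless something else is named. On the ordering of the two barriers in the calculation, the blind forecast that the phenoxy member would have the lower barrier does not hold: the barrier in electronic energy above the separated molecules at ωB97M-V/def2-TZVP//B3LYP-D3(BJ)/def2-SVP in the gas phase for the acetyl(methyl)amino member, 17.8 kcal/mol, is lower than that for the phenoxy member, 19.0 kcal/mol. Put as one gap, the barrier in electronic energy above the separated molecules at ωB97M-V/def2-TZVP//B3LYP-D3(BJ)/def2-SVP in the gas phase of the phenoxy member lies 1.2 kcal/mol above that of the acetyl(methyl)amino member. The blind forecast of 1.5 kcal/mol for the gap by which the phenoxy member would lie below the other, both barriers taken in electronic energy above the separated molecules at ωB97M-V/def2-TZVP//B3LYP-D3(BJ)/def2-SVP in the gas phase, came out 2.7 kcal/mol too large.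

Now the transition states. The bond to ask about is C5-C8, which closes on the carbon bearing the swapped group; then C6-C1, which closes on the ring carbon bearing the hydrogen. Bond orders are Wiberg bond orders in the IAO basis, at B3LYP-D3(BJ)/def2-SVP. On the progress of these two bonds, the two members are about the same in the mean share of their change in bond order that the two forming bonds have made, the share of its change in bond order that C5-C8 has made and the share of its change in bond order that C6-C1 has made, all at the transition state. Within the phenoxy member, at the transition state of the phenoxy member, C6-C1 and C5-C8 are about equally far along. On how evenly the bonds change in the computed structures, the synchronicity at the transition state of the phenoxy member, 0.95, is larger than that at the transition state of the acetyl(methyl)amino member, 0.88. As for the position on the path, the transition state is early in both members.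

Next, where the step ends: the reaction energy in electronic energy between the separate, relaxed molecules of the two sides at ωB97M-V/def2-TZVP//B3LYP-D3(BJ)/def2-SVP in the gas phase for the phenoxy member, -38.5 kcal/mol, is lower than that for the acetyl(methyl)amino member, -36.2 kcal/mol. As a check on the barriers, the barrier in electronic energy above the separated molecules at B3LYP-D3(BJ)/def2-SVP in the gas phase for the acetyl(methyl)amino member, 14.5 kcal/mol, and that for the phenoxy member, 14.3 kcal/mol, are about the same.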